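All the forecaster could see were the structures, the bonds that change, the level, the medium and what was asked; no number from the calculation reached it. The step as drawn is `CS(=O)(=O)NCC1(c2ccc(N3CCC[C@@H](NC(=O)N(C[CH:1]=[CH2:9])c4ncc(Cl)[n:5][c:3]4)C3=O)cc2)CCC1>>CS(=O)(=O)NCC1(c2ccc(N3CCC[C@@H](NC(=O)N4C[CH:1][CH2:9][c:3]5c4ncc(Cl)[n:5]5)C3=O)cc2)CCC1`. In kind, the step is a six-membered ring closure by an aryl radical onto an allyl group.

Start with the left-hand structure. C3 is the ring carbon drawn as the radical, bonded to N5 and to the ring carbon that carries the urea nitrogen. That nitrogen also carries the allyl group. C1 is the inner carbon of its double bond, and C9 is the outer one. In the right-hand structure, C9-C3 is a new bond, C9-C1 becomes single, and C1 is drawn as the radical.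

The forecaster reasoned that a radical of this type should be very reactive. It expected a strong carbon-carbon single bond to replace a weak alkene pi bond, so the step should release plenty of energy and the transition state should be early. The forecaster argued that the ring nitrogens and the chlorine should make the radical more electrophilic and lower the barrier slightly. Attack at the unsubstituted end of the alkene was thought to be easy. The forecaster judged the main cost to be geometric: the short tether would have to bend to bring the far alkene carbon up to the radical orbital. The forecaster thought the urea nitrogen would restrict the tether further. It reasoned that freezing the allyl rotors would add a further cost in free energy. An early transition state should leave the forming C9-C3 bond long, and the ring constraints should tighten it slightly.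

Now for the calculation. Both energies and geometries were obtained with a neural network potential named OrbMol v2. Throughout, the scale is gas-phase free energy (low modes treated after Grimme, at 298 K and 1 atm), from the minimum on the reactant side.

The reactant faces a 12.4 kcal/mol barrier. The blind forecast of 8.0 kcal/mol for the barrier proved 4.4 kcal/mol too low. The step as a whole has a reaction energy that comes to -32.0 kcal/mol from start to end of the path. The path was followed from one starting conformer.

Next come the bonds, with the three structures set side by side. The allyl double bond shows C9-C1 measuring 1.32 Å at the reactant end of the path, a C9-C1 distance of 1.35 Å in the transition state and a C9-C1 distance of 1.48 Å at the product end. The ring bond at the radical carbon shows an N5-C3 length of 1.27 Å at the reactant end of the path, an N5-C3 distance of 1.29 Å in the transition structure and an N5-C3 distance of 1.32 Å at the product end of the path. The new bond shows C9-C3 at 1.50 Å at the path's end and a C9-C3 distance of 2.26 Å at the transition state. The guess of 2.30 Å for C9-C3 came out 0.04 Å too long. The potential imitates ωB97M-V with def2-TZVPD.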